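The question: in `Cl[C:9]#[N+:2][O-:6].C/[CH:5]=[N:7]/C>>C[C@@H:5]1[O:6][N:2]=[C:9](Cl)[N:7]1C`, what does each side hold, and which bonds differ between the two sides? On the left, `[O-:6][N+:2]#[C:9]Cl` has a chlorine atom on C9, a triple bond from C9 to N2, a positive formal charge on N2, and O6 on N2 with a negative formal charge. In `C/[CH:5]=[N:7]/C`, C5 carries a methyl group and a hydrogen, and N7, doubly bonded to C5, carries a second methyl group. The step drawn here, read from left to right, is a 1,3-dipolar cycloaddition of a nitrile oxide to an imine. The right side is one molecule, `C[C@@H:5]1[O:6][N:2]=[C:9](Cl)[N:7]1C`, with a ring of five atoms running O6, N2, C9, N7, C5 and no formal charges. Two bonds form: C9-N7 joins the nitrile oxide carbon to the imine nitrogen, and O6-C5 joins the nitrile oxide oxygen to the imine carbon. N7-C5 drops to a single bond. C9-N2, triple on the left, is a double bond in the ring. C5 is drawn as a stereocentre, bearing O6, N7, a methyl group and a hydrogen. Each reaction energy is taken between the separate, relaxed molecules of the two sides; one set of geometries, optimised at B3LYP-D3(BJ)/def2-SVP, serves both levels; all energies are electronic energies in the gas phase. This step's reaction energy reads -50.5 kcal/mol at B3LYP-D3(BJ)/def2-SVP and -56.3 kcal/mol at ωB97M-V/def2-TZVP: a shift of -5.8 kcal/mol. Over 74 counted steps of this class, the shift has its median at -4.7 kcal/mol; -6.1 kcal/mol to -3.9 kcal/mol holds eight of ten; among those counted, this step lies inside that span. On a further step of the class, take 4.7 kcal/mol off the value at B3LYP-D3(BJ)/def2-SVP, and the result estimates its reaction energy at ωB97M-V/def2-TZVP, usually to within 1.4 kcal/mol, as far as that span reaches from the median; the margin tells how well the one level can stand in for the other in this class, not how accurate either is. Worked on this step, -50.5 kcal/mol less 4.7 kcal/mol makes -55.2 kcal/mol, against -56.3 kcal/mol at ωB97M-V/def2-TZVP, 1.1 kcal/mol away, inside the margin.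

How often such an estimate holds was counted on some computed cases of the class; for further cases it may hold less often.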